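Question: for the single step `C[C:8](=O)[CH2:7]N/[C:4](C)=[N:3]/O>>C[C:8](=O)[N:3](O)[C@@:4]1(C)N[CH2:7]1`, how high is the barrier, how long are the two forming bonds at the saddle point, and where along the path does the saddle point lie?

On seeing the structures, the forecaster pictured one coupled reorganisation, with the acetyl group walking from carbon to nitrogen while a three-membered ring closes. The forecaster reasoned that a carbon-carbon single bond should be hard to break when no strong nucleophile or electrophile pushes the change. It reasoned that the cost should be roughly the strength of the breaking bond minus partial compensation from the two forming bonds, and it expected a very high barrier on that account. The forecaster thought that the open chain would not readily reach the geometry needed for closing a three-membered ring. It expected the forming carbon-carbon contact to be the longer of the two forming contacts at the saddle point, since the forecaster judged the acyl transfer to nitrogen to be the more advanced change. The forecaster assumed that the product should lie above the reactant, and it inferred that the transition state would be late.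

Now the structures themselves. In the reactant `C[C:8](=O)[CH2:7]N/[C:4](C)=[N:3]/O` the methylene carbon C7 is bonded to the ketone carbon C8 and to the amine nitrogen, and that nitrogen is bonded to C4, which carries a methyl group and a double bond to N3. N3 carries the hydroxyl group. In the product `C[C:8](=O)[N:3](O)[C@@:4]1(C)N[CH2:7]1` C7, C4 and the amine nitrogen make up a three-membered ring, and the acetyl carbon C8 sits on N3. To get there, C7-C4 forms, C8-N3 forms and C7-C8 breaks, while C4-N3 drops to a single bond. At the transition state the reacting atoms C7, C4, N3 and C8 form a ring of four atoms.

The geometry of that ring comes next, starting with the carbon-carbon contact that closes the small ring. The optimised saddle point has C7-C4 measuring 1.84 Å at the transition state, against C7-C4 measuring 1.49 Å at the product end of the path. On this distance, the blind forecast of 2.15 Å for C7-C4 at the transition state is 0.31 Å longer than the calculated value. The acyl carbon and the oxime nitrogen are the second pair to ask about. Here the calculation finds C8-N3 measuring 1.62 Å, and for comparison C8-N3 measuring 1.37 Å at the product end of the path. The blind forecast of 1.95 Å for C8-N3 at the transition state is 0.33 Å longer than the calculated value. The bond being given up shows C7-C8 measuring 1.99 Å, set beside C7-C8 measuring 1.54 Å at the reactant end of the path. The structure is a true saddle point with a single imaginary frequency of 756i cm-1, and the path has a single stage.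

The height of the climb is the next question, and a convention is needed for it: barriers are counted from the minimum at the reactant end of the path; unless something else is named they are given in electronic energy, in the gas phase, at ωB97M-V/def2-TZVP//B3LYP-D3(BJ)/def2-SVP. Computed in this way, the step has a 70.9 kcal/mol barrier in electronic energy above the minimum at the reactant end of the path at ωB97M-V/def2-TZVP//B3LYP-D3(BJ)/def2-SVP in the gas phase. As to this height, the blind forecast of 58.0 kcal/mol for the barrier in electronic energy above the minimum at the reactant end of the path at ωB97M-V/def2-TZVP//B3LYP-D3(BJ)/def2-SVP in the gas phase lies 12.9 kcal/mol under the calculated value.

What remains is how far the bonds have come when the top is reached. For this, bond orders are Wiberg bond orders in the IAO basis and charges are IAO charges, at B3LYP-D3(BJ)/def2-SVP. Bond by bond, C7-C4 has covered 39% of the way to its product bond order at the transition state, C8-N3 has covered 57% of the way to its product bond order, and C7-C8 has covered 50% of the way to its product bond order. Over the set, on average the three forming and breaking bonds stand at 49% of their change in bond order. Concerning the place of the saddle point on the path, the blind forecast that the transition state would be late does not hold: the saddle point is central.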